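In `C[C:9](C)=[N+:3](C1CCCC1)[BH3-:1]>>C[CH:9](C)[N:3](C1CCCC1)[BH2:1]`, the bond to be made is H1-C9 and the bond to be broken is B1-H1.

As drawn, from left to right, this step is a hydride shift from boron to carbon in the Lewis adduct of a borane and an imine. The step starts from the Lewis adduct of the borane and the imine, and the B-N bond stays; the saddle point and the path are computed here for that adduct alone, in the gas phase.

What is the reactant as drawn? It is one molecule in which boron B1 is bonded to nitrogen N3 and carries three hydrogens, H1 among them. B1 bears a formal negative charge and N3 a formal positive charge.

What sits at N3 and C9? N3 is doubly bonded to C9 and also bears a cyclopentyl group, a five-membered carbon ring joined through one of its carbons. C9 bears two methyl groups and no hydrogen.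

Which atoms does H1 link? H1 is bonded to B1 in the reactant and to C9 in the product. B1 and C9 are both bonded to N3 and not to each other.

What is new in the product? C9-N3 drops to a single bond, and C9 now bears the former H1 beside its two methyl groups. B1 bears two hydrogens, and neither B1 nor N3 carries a formal charge.

In the steps of this class one molecule passes through the saddle point; either barrier is a height above the reactant at its lowest located minimum; energies, harmonic frequencies and geometries are from B3LYP-D3(BJ)/def2-SVP, gas phase. A barrier with zero-point energy is the electronic barrier plus the change in the energy that vibrations retain at absolute zero. This step's barrier goes from 26.9 kcal/mol in electronic energy to 25.4 kcal/mol with zero-point energy: by -1.5 kcal/mol. The median of the corrections over 108 counted steps of this class is -1.4 kcal/mol; between -1.7 kcal/mol and -0.9 kcal/mol lie four of five; the step told here lies inside that range. A margin of 0.5 kcal/mol around the electronic barrier less 1.4 kcal/mol took in at least four in five of these steps: keep it for a further step. Checked on this step itself: 25.5 kcal/mol from the rule, 25.4 kcal/mol from the calculation, a distance of 0.1 kcal/mol, inside the margin.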